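In `C/[N:8]=[N+:4](\C)[N-:9]c1cccc(F)c1.Br[C:1]#[CH:3]>>C[N:8]1[N:4](C)[N:9](c2cccc(F)c2)[CH:3]=[C:1]1Br`, the two bonds to be made are N8-C1 and N9-C3, and the two multiple bonds to be reduced in order are N8-N4 and C1-C3. The step drawn here, read from left to right, is a 1,3-dipolar cycloaddition of an azimine to an alkyne.

The azimine is an open chain of three nitrogens: N8, N4 and N9. N8 carries a methyl group and is joined to N4 by a double bond. N4 is the central nitrogen, and it carries a second methyl group and the formal positive charge. N9 carries the formal negative charge and a phenyl ring with fluorine at a meta position. A single bond joins N9 to N4. The two ends of the chain, N8 and N9, are the atoms that take up new bonds, one bearing a methyl group and the other the aryl ring.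

The alkyne partner is bromoacetylene. C1 carries the bromine, C3 carries a hydrogen, and a triple bond joins them. As drawn, the methyl-bearing N8 bonds to the bromine-bearing C1, and the aryl-bearing N9 bonds to the hydrogen-bearing C3. Nothing leaves either molecule, so every atom of both partners, bromine included, ends up in the product.

N8-N4 drops to a single bond, and C1-C3 goes from a triple bond to a double bond. N4-N9 is drawn as a single bond on both sides. What is new in the product is a ring of five atoms holding all three nitrogens and both carbons, with no formal charge on any atom as drawn. Each nitrogen keeps its substituent, and C1 and C3 keep the bromine and the hydrogen across their double bond.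

Gas phase, electronic energies, barriers from the separated molecules; the geometries come from B3LYP-D3(BJ)/def2-SVP. This step's barrier is 11.2 kcal/mol at B3LYP-D3(BJ)/def2-SVP and 14.9 kcal/mol at ωB97M-V/def2-TZVP: it moves by +3.7 kcal/mol. Eight of ten of the 255 steps of its class computed alike show a move between +3.8 kcal/mol and +7.3 kcal/mol, with a median of +6.0 kcal/mol: this step lies under the lower end of that span. A next step of this class computed alike: its barrier at B3LYP-D3(BJ)/def2-SVP plus the class's median, give or take 2.2 kcal/mol, is what to expect at ωB97M-V/def2-TZVP: it held in eight of ten or more of these steps. For this step the sum is 17.2 kcal/mol and the barrier at ωB97M-V/def2-TZVP 14.9 kcal/mol: 2.3 kcal/mol apart, outside the allowance.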